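`C/[N:8]=[CH:9]/[O:3][C:1](=O)c1ccc(Cl)cc1`

N8-C1 forms in the step drawn as `C/[N:8]=[CH:9]/[O:3][C:1](=O)c1ccc(Cl)cc1>>C[N:8]([CH:9]=[O:3])[C:1](=O)c1ccc(Cl)cc1`. O3-C1 breaks in the same step. The step drawn here, read from left to right, is a Mumm rearrangement. The reactant is an isoimide. In it, C9 bears one hydrogen, a double bond to N8 and a single bond to O3. N8 carries a methyl group as its other substituent. O3 bridges C9 and C1, and C1 is the carbonyl carbon of a para-chlorobenzoyl group, bonded to its own carbonyl oxygen and to the aryl ring. The product is an imide, in which N8 bears three carbon substituents: the methyl group, C9 and C1. C1 passes from O3 to N8, and these two atoms are both neighbours of C9 in the reactant, so the acyl group shifts between two atoms attached to one carbon. C9-O3 rises to a double bond, and N8-C9 drops to a single bond. C9 is then the carbon of a formyl group on N8, and C1 is the carbonyl carbon of a para-chlorobenzoyl group on the same nitrogen. Electronic energies in the gas phase are used throughout; a reaction energy is the difference between the reactant and the product, each at its lowest located minimum; the geometries come from B3LYP-D3(BJ)/def2-SVP and stay the same at both levels. At B3LYP-D3(BJ)/def2-SVP this step's reaction energy is -19.2 kcal/mol; at ωB97M-V/def2-TZVP it is -17.5 kcal/mol: a shift of +1.7 kcal/mol. In this class, with 147 steps counted, the shift has a median of +2.3 kcal/mol, eight of ten from +1.5 kcal/mol to +3.1 kcal/mol; among those counted, this step lies inside that span. For a further step of this class, the estimate of the reaction energy at ωB97M-V/def2-TZVP is the value at B3LYP-D3(BJ)/def2-SVP plus 2.3 kcal/mol; 0.8 kcal/mol is the margin, that span's farthest reach from its median; what the margin covers is the shift's spread among the counted steps, not the error of either level. Applied to this step, the rule turns -19.2 kcal/mol into -16.9 kcal/mol (plus 2.3 kcal/mol); the value computed at ωB97M-V/def2-TZVP is -17.5 kcal/mol, 0.6 kcal/mol away, inside the margin.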